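`O=C1NCC[CH2:7][NH:2]1`

You have two bonds to follow, N2-H7 and C7-H7, in this reaction: `O=C1NCC[CH2:7][NH:2]1>>O=C1NCC[CH-:7][NH2+:2]1`. The steps of one class all share one pattern of changing bonds between the same elements; in this step a hydrogen-nitrogen bond forms and a carbon-hydrogen bond breaks; the members are steps that start from one molecule, taken from two public data sets and computed anew. For the class it counts which bonds change and which of them share an atom, nothing else in the molecule; no member has more than 9 non-hydrogen atoms. What is the molecule on the left? It is a cyclic urea with a six-membered ring: one carbonyl carbon, two nitrogens flanking it, and a chain of three methylene carbons that joins one nitrogen to the other. Which atoms react? N2 is one of the two ring nitrogens; it bears one hydrogen and is bonded to the carbonyl carbon and to C7. C7 is the methylene carbon at the end of the chain, bonded to N2, to the neighbouring methylene carbon and to two hydrogens, and H7 is one of those two. You see no formal charge anywhere in the reactant. What links the two reacting atoms? C7 and N2 are direct neighbours, joined by one bond, and H7 is bonded to one of them in the reactant and to the other in the product. What is new in the product? N2-H7 is the new bond, and N2 now bears two hydrogens and a formal positive charge. C7-H7 is lost, and C7 now bears one hydrogen and a formal negative charge, with the two charges on adjacent atoms of a molecule that is neutral overall. The two barriers told here count from the minimum at the reactant end of the path; in this class one molecule passes through the saddle point; all at B3LYP-D3(BJ)/def2-SVP in the gas phase, the geometries and harmonic frequencies too. No vibration is ever at rest; what all of them keep at absolute zero is the zero-point energy, and its change enters the barrier. This step's barrier: 88.7 kcal/mol in electronic energy, 84.6 kcal/mol with zero-point energy; the correction is -4.1 kcal/mol. 197 of this class's steps give a median correction of -3.7 kcal/mol; their middle four fifths span -4.3 kcal/mol to -3.2 kcal/mol; the step told here lies inside that range. On a further step of the class take 3.7 kcal/mol off the electronic barrier and keep a margin of 0.6 kcal/mol: that held in at least four of five counted steps. Here: 85.0 kcal/mol with the median correction, 84.6 kcal/mol by the calculation: 0.4 kcal/mol apart, inside the margin.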